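The forecaster had the structures and nothing else of the calculation: the labelled reaction `[C@@H:4]1([O:3][C:5](C)=[O:7])[C@@H](O[C@@H]([C@H:6]1NC(/C(=C/c1ccc(OC)cc1)C)=O)CO)n1c2c(nc1)c(ncn2)N(C)C>>n1c2n(cnc2c(N(C)C)nc1)[C@H]1[CH:4]=[C:6]([C@H](O1)CO)NC(=O)/C(=C/c1ccc(cc1)OC)C.C[C:5](=[O:3])[OH:7]`, the bonds that change, the level, the medium and the question asked. No energy and no length reached it. The reaction is a loss of acetic acid from an acetate.

The reactant carries an acetate on C4 through O3, with C5 as its carbonyl carbon and O7 as its carbonyl oxygen. Next to C4 stands C6, which holds H6 and the amide nitrogen. The central ring of the reactant is five-membered. As drawn, O7-H6 forms, while C4-O3 and C6-H6 break. In the product C6 and C4 share a ring double bond, and in the acetic acid O3 is the carbonyl oxygen and O7 carries the former H6.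

The forecaster reasoned that O7 would act as an internal base toward H6. It mistakenly thought that the acetate on C4 and the amide nitrogen on C6 were cis, though they are drawn trans. From that mistake the forecaster inferred that H6 lay on the ring face opposite O3, when in fact the two share a face. On that false premise the forecaster concluded that a syn arrangement was out of reach for the ring. The acetate would then have to depart largely first and swing around the ring edge to H6. The forecaster pictured a strongly asynchronous, ion-pair-like transition state with C4-O3 very stretched. Positive charge on C4 should get no real stabilisation from its neighbours, and separating charge in the gas phase should be costly. The forecaster assumed that the loosening fragment would lose little entropy and that the free energy barrier would stay close to the electronic one. The barrier was expected to be raised by each of these features. C6-H6 was expected to be moderately stretched, because the carbocation-like centre should acidify that hydrogen. The forecaster thought that the transfer to O7 would be well underway at the saddle point.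

Behind both energies and geometries stands a neural network potential, OrbMol v2. The potential imitates ωB97M-V in def2-TZVPD. Every electronic energy holds a correction from a small network taught on similar steps at the potential's target DFT level. Throughout, gas-phase free energy (Grimme's treatment of low modes, at 298 K and 1 atm) is meant, counted from the minimum at the start of the path.

How high is the step? The calculation gives a 50.4 kcal/mol barrier. The blind forecast of 60.0 kcal/mol for the barrier lay 9.6 kcal/mol too high. For the overall step there is a 3.1 kcal/mol reaction energy, between the two end minima, with the products still together as one complex. The barrier comes from one initial conformer.

Now the bonds. The Wiberg bond orders were computed with GFN2-xTB. For the acid, the optimised structures have an O7-H6 length of 0.99 Å in the path's last minimum and O7-H6 measuring 1.18 Å in the transition structure. Beside it stands an O7-H6 bond order of 0.48. The acetate unit and the two ring carbons show a C5-O7 bond order of 1.43, an O3-C5 bond order of 1.43 and a C6-C4 bond order of 1.32.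

The bond to the leaving oxygen carries a C4-O3 bond order of 0.44. Its two lengths are C4-O3 measuring 1.42 Å at the start of the path and C4-O3 measuring 1.85 Å at the transition state. The guess of 2.50 Å for C4-O3 lay 0.65 Å too long.

At C6, the bond to the departing hydrogen has a C6-H6 bond order of 0.32. The computed lengths here are C6-H6 measuring 1.09 Å at the start of the path and C6-H6 measuring 1.45 Å at the saddle point. The guess of 1.30 Å for C6-H6 lay 0.15 Å too short. A hydrogen bond that is not drawn joins the former H6 to a carbonyl oxygen at the end. The correction enters the electronic energy only, and the thermal terms are the potential's own.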